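Take the drawing first, and look at what sits on the reacting atoms: `CC(C)[C:8](=[CH2:3])[CH2:6][O:1][S@:2](C)=O>>CC(C)[C:8]([CH2:3][S@@:2](C)(=O)=[O:1])=[CH2:6]`. S2 carries a methyl group and a second oxygen, and it is tied through O1 to the methylene carbon C6. C6 stands on C8, which bears an isopropyl group and the double bond to the terminal methylene carbon C3.

As drawn, from left to right, this step is a [2,3] rearrangement of an allyl sulfinate to an allyl sulfone.

What has to change? C3-S2 forms and C6-O1 breaks. C8-C6 rises to a double bond, C3-C8 drops to a single bond, and O1-S2 gains double-bond character. S2, O1, C6, C8 and C3 make up the ring of five atoms at the transition state.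

What would you expect from the structures alone? The forecaster reasoned that a fairly strong carbon-oxygen single bond would have to loosen while the sulfur-carbon bond was only partly formed. The forecaster also thought that S2 would bear partial positive character. For the far end of the step, the forecaster argued that one sulfur-oxygen double bond and a weaker sulfur-oxygen-carbon linkage would give way to two strong sulfur-oxygen double bonds plus a sulfur-carbon bond. The forecaster concluded that the step should run clearly downhill.

So how high is the climb, and where does it end? Unless something else is named, an energy here is an electronic energy at ωB97M-V/def2-TZVP on geometries from B3LYP-D3(BJ)/def2-SVP in the gas phase, and a barrier is counted from the reactant at its lowest located minimum.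

The calculation puts this step at a 36.6 kcal/mol barrier in electronic energy above the reactant at its lowest located minimum at ωB97M-V/def2-TZVP//B3LYP-D3(BJ)/def2-SVP in the gas phase. On the height of the climb, the blind forecast of 27.0 kcal/mol for the barrier in electronic energy above the reactant at its lowest located minimum at ωB97M-V/def2-TZVP//B3LYP-D3(BJ)/def2-SVP in the gas phase came out 9.6 kcal/mol too low.

What happens if you keep the geometries and change only the level? With the saddle point and the minima on both sides kept as optimised at B3LYP-D3(BJ)/def2-SVP, the barrier in electronic energy above the reactant at its lowest located minimum in the gas phase comes to 34.9 kcal/mol at B3LYP-D3(BJ)/def2-SVP, 42.6 kcal/mol at M06-2X/6-31G(d), 36.6 kcal/mol at PBE0-D3(BJ)/def2-SVP, 35.1 kcal/mol at ωB97X-D/def2-TZVP and 36.6 kcal/mol at ωB97M-V/def2-TZVP.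

Now take each one against the level that made the geometries. Going from B3LYP-D3(BJ)/def2-SVP to M06-2X/6-31G(d)//B3LYP-D3(BJ)/def2-SVP, in electronic energy in the gas phase, raises the barrier, counted from the reactant at its lowest located minimum, by 7.7 kcal/mol. Next, going from B3LYP-D3(BJ)/def2-SVP to PBE0-D3(BJ)/def2-SVP//B3LYP-D3(BJ)/def2-SVP, in electronic energy in the gas phase, raises the barrier, counted from the reactant at its lowest located minimum, by 1.7 kcal/mol. Then, going from B3LYP-D3(BJ)/def2-SVP to ωB97X-D/def2-TZVP//B3LYP-D3(BJ)/def2-SVP, in electronic energy in the gas phase, moves the barrier, counted from the reactant at its lowest located minimum, by 0.2 kcal/mol, which counts as about the same.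

Where does the step lead you? The path has a 3.7 kcal/mol reaction energy in electronic energy between the minima at the two ends of the path at B3LYP-D3(BJ)/def2-SVP in the gas phase. It also has a -10.6 kcal/mol reaction energy in electronic energy between the minima at the two ends of the path at ωB97M-V/def2-TZVP//B3LYP-D3(BJ)/def2-SVP in the gas phase. The step shows a -13.2 kcal/mol reaction energy in electronic energy between the separate, relaxed molecules of the two sides at ωB97M-V/def2-TZVP//B3LYP-D3(BJ)/def2-SVP in the gas phase. The blind forecast of -22.0 kcal/mol for the reaction energy in electronic energy between the separate, relaxed molecules of the two sides at ωB97M-V/def2-TZVP//B3LYP-D3(BJ)/def2-SVP in the gas phase came out 8.8 kcal/mol too low.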